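What can be read off the drawing before any energy is known? In `FC(F)[C:9]1=[CH:8]CCCC1` the difluoromethyl group sits on C9, one end of the ring double bond, and C8 at the other end bears a hydrogen. The partner `C[C:6]#[N+:1][CH2-:7]` has a methyl group on C6 and a methylene end at C7, with N1 between them. The step is drawn as `C[C:6]#[N+:1][CH2-:7].FC(F)[C:9]1=[CH:8]CCCC1>>C[C:6]1=[N:1][CH2:7][C@:9]2(C(F)F)CCCC[C@H:8]12`. C6-C8 forms, and C7-C9 forms. The trifluoromethyl member starts from `FC(F)(F)[C:9]1=[CH:8]CCCC1`, with a fluorine in place of the hydrogen of that group. Nothing else is altered, and the changed group stands on C9, an atom that gains a bond.

What should one extra fluorine do there? The forecaster reasoned that the partner would donate electrons into the ring double bond. It expected the trifluoromethyl group to pull harder by induction and to leave C9 more open to C7. The forecaster thought the added fluorine would also get in the way of the incoming partner at C9. The forecaster concluded that the electronic pull should outweigh that hindrance only slightly and give the trifluoromethyl member the lower barrier.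

The level is ωB97M-V/def2-TZVP//B3LYP-D3(BJ)/def2-SVP in the gas phase, the energies are given in electronic energy and a barrier is counted from the separated molecules, unless something else is named. The blind forecast that the trifluoromethyl member would have the lower barrier holds: the barrier in electronic energy above the separated molecules at ωB97M-V/def2-TZVP//B3LYP-D3(BJ)/def2-SVP in the gas phase for the trifluoromethyl member, 6.5 kcal/mol, is lower than that for the difluoromethyl member, 8.6 kcal/mol. On the size of the difference, the blind forecast of 1.2 kcal/mol for the gap by which the trifluoromethyl member would lie below the other, both barriers taken in electronic energy above the separated molecules at ωB97M-V/def2-TZVP//B3LYP-D3(BJ)/def2-SVP in the gas phase, came out 0.9 kcal/mol too small, which counts as a hit. The barrier in electronic energy above the separated molecules at ωB97M-V/def2-TZVP//B3LYP-D3(BJ)/def2-SVP in the gas phase of the difluoromethyl member lies 2.1 kcal/mol above that of the trifluoromethyl member.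

Two terms have to be fixed before the transition states can be read. Charges are IAO charges and bond orders are Wiberg bond orders in the IAO basis, at B3LYP-D3(BJ)/def2-SVP. How far has each new bond come, and does C7-C9, at the changed carbon, stand apart from C6-C8? C6-C8 and C7-C9 are about equally far along at the transition state of the trifluoromethyl member, and C6-C8 and C7-C9 are about equally far along at the transition state of the difluoromethyl member. And where on the path do these saddle points stand? The transition state is early in both members. Does anything else at the reacting atoms set the two members apart? The two members are about the same in the share of its change in bond order that C6-C8 has made, the share of its change in bond order that C7-C9 has made, the charge on C6, the charge on C7 and the charge on C8, all at the transition state. What about the charge on C9, the atom that carries the changed group? The charge on C9 at the transition state of the difluoromethyl member, -0.08 e, is more positive than that at the transition state of the trifluoromethyl member, -0.11 e.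

Where does the step end, once both new bonds stand? The reaction energy in electronic energy between the separate, relaxed molecules of the two sides at ωB97M-V/def2-TZVP//B3LYP-D3(BJ)/def2-SVP in the gas phase for the trifluoromethyl member, -76.7 kcal/mol, and that for the difluoromethyl member, -76.8 kcal/mol, are about the same. One question remains: what do the two members show with the energies taken at the level of the geometries? There, the barrier in electronic energy above the separated molecules at B3LYP-D3(BJ)/def2-SVP in the gas phase for the trifluoromethyl member, 3.2 kcal/mol, is lower than that for the difluoromethyl member, 4.9 kcal/mol.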